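The forecaster could see the two drawn structures, the list of bonds that change, and the method to be used. It could see no energy, no distance and no bond order from the calculation itself.

The starting material is `C/C(N)=N/CC(=O)O`, and with the reacting atoms marked it reads `C/[C:5](N)=[N:8]/C[C:1](O)=[O:7]`. N8 is the doubly bonded nitrogen of the amidine end, and C5 is the carbon that carries the methyl and the amino group. One methylene carbon separates N8 from the carboxyl carbon C1, which bears a hydroxyl group and the doubly bonded oxygen O7. The product is `C[C:5]1(N)[O:7][C:1]2(O)C[N:8]21`. In it C1-N8 forms, and C5-O7 forms as well. C1-O7 drops to a single bond, and C5-N8 drops to a single bond. The four reacting atoms make a ring of four, and C1, N8 and the methylene carbon make a ring of three that shares the C1-N8 edge with it.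

The forecaster reasoned that two small rings fused along one bond would place the product high above the reactant. It inferred that a step this costly should have a transition state close to the product in shape. The forecaster thought N8 the stronger attacking atom and C1 the more receptive carbon, so it expected C1-N8 to be the more developed contact at the saddle point. The forecaster held that O7 would be a weak partner for C5, and that the amino group on C5 would damp the readiness of that carbon. It therefore expected C5-O7 to be the longer of the two contacts. The forecaster argued that the amino and hydroxyl groups would resist giving up their link to the double bonds, and that the single-carbon tether would force a pinched approach. On these grounds it expected a barrier above what ring closures of this sort would usually ask.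

Now to the geometry of the saddle point. The calculation gives C1-N8 at 1.61 Å and C5-O7 at 1.90 Å at the transition state. At the far end it gives a C1-N8 distance of 1.48 Å at the product end of the path and a C5-O7 distance of 1.50 Å. A word on definitions: the bond orders are of Wiberg's kind, in the IAO basis and the charges are IAO charges, at B3LYP-D3(BJ)/def2-SVP. By that count, C1-N8 has covered 76% of the way to its product bond order at the transition state, while C5-O7 has covered 47% of the way to its product bond order. The calculation also finds that along the path the bonds change in one stage.

The cost of the step comes next, and a convention is needed: unless something else is named, an energy here is an electronic energy at M06-2X/def2-TZVP on geometries from B3LYP-D3(BJ)/def2-SVP in the gas phase, and a barrier is counted from the minimum at the reactant end of the path. The calculation gives a 63.5 kcal/mol barrier in electronic energy above the minimum at the reactant end of the path at M06-2X/def2-TZVP//B3LYP-D3(BJ)/def2-SVP in the gas phase. For the step as a whole it gives a reaction energy of 51.5 kcal/mol in electronic energy between the minima at the two ends of the path at M06-2X/def2-TZVP//B3LYP-D3(BJ)/def2-SVP in the gas phase. As a check across methods, on this one geometry the barrier in electronic energy above the minimum at the reactant end of the path in the gas phase comes to 66.8 kcal/mol at B3LYP-D3(BJ)/def2-SVP, 63.0 kcal/mol at ωB97M-V/def2-TZVP and 63.5 kcal/mol at M06-2X/def2-TZVP.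

The guesses can now be taken one at a time. On the nitrogen contact, the blind forecast of 1.80 Å for C1-N8 at the transition state came out 0.19 Å too long. On the oxygen contact, the forecast of 1.95 Å for C5-O7 came out 0.05 Å too long, which counts as a hit. On the place of the saddle point along the path, the blind forecast that the transition state would be late holds: this is a late transition state. On the height of the climb, the blind forecast of 52.0 kcal/mol for the barrier in electronic energy above the minimum at the reactant end of the path at M06-2X/def2-TZVP//B3LYP-D3(BJ)/def2-SVP in the gas phase came out 11.5 kcal/mol too low.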